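`CO[B:4](OC)[C@@H:8]1[CH:7]=[CH:9][CH:3]=[C:1]1C>>CO[B:4](OC)[C@H:7]1[CH:8]=[C:1](C)[CH:3]=[CH:9]1`

`CO[B:4](OC)[C@H:8]1[CH:7]=[CH:9][CH:3]=[C:1]1c1ccncc1>>CO[B:4](OC)[C@@H:7]1[CH:8]=[C:1](c2ccncc2)[CH:3]=[CH:9]1`

The two reactions drawn here belong to one class: read from left to right, each is a [1,5]-sigmatropic shift of a boryl group around a cyclopentadiene ring.

The two structures differ in one group, the one on C1: the methyl member carries a methyl group there, and the 4-pyridyl member carries a pyridine ring bonded through the ring carbon opposite its nitrogen. Each reactant is a cyclopentadiene, a ring of five carbons, with a boron group on its one saturated ring carbon. That boron, B4, bears two methoxy groups. In both reactions it sits on C8, which also carries a hydrogen. The ring double bonds are C7-C9 and C3-C1, and C7 and C1 are the two ring neighbours of C8. The change is the same in both members: B4-C7 forms and B4-C8 breaks. Around the ring, C8-C1 rises to a double bond and C9-C3 rises to a double bond, while C7-C9 drops to a single bond and C3-C1 drops to a single bond. The varied group stands on C1, an atom bonded directly to C8, the carbon that gives up boron. C1 has no bond to C7, the carbon that receives it. The products are isomers of the reactants, again cyclopentadienes with a boron group on a saturated ring carbon, now C7, and each keeps its methyl or 4-pyridyl group on C1, with C8 between C1 and C7.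

Which barrier is the lower is said only for gaps over 1.0 kcal/mol; each structure is optimised at B3LYP-D3(BJ)/def2-SVP, and the harmonic frequencies are computed on it at the same level; the barriers are given at B3LYP-D3(BJ)/def2-SVP, in the gas phase, all of them; both members' barriers are counted from the reactant at its lowest located minimum; the free energies are for 298.15 K, each molecule taken as an ideal gas at 1 atm.

For the methyl member the barrier in electronic energy is 15.9 kcal/mol, for the 4-pyridyl member it is 14.8 kcal/mol, a gap of 1.1 kcal/mol with the 4-pyridyl member as the lower.

The methyl member's barrier stands at 15.1 kcal/mol and the 4-pyridyl member's at 14.6 kcal/mol in free energy; with 0.5 kcal/mol between the two, the barriers are too close to call.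

The barriers move by -0.8 kcal/mol for the methyl member and by -0.2 kcal/mol for the 4-pyridyl member between electronic energy and free energy; with its sign, as the 4-pyridyl member's barrier less the methyl member's, the gap reads -1.1 kcal/mol and then -0.5 kcal/mol: a move of 0.6 kcal/mol.

Over 71 counted pairs, made of 53 reactions of this class, barriers move by 0.6 kcal/mol in the median, gaps by 0.3 kcal/mol, each taken without its sign; in eight of ten pairs the gap moves by 0.7 kcal/mol at most; among the 45 pairs with a called gap in electronic energy the order is the same in free energy for 36, the other way round for none and too close to call for 9; this pair is one of those counted.

When a further pair of the class is taken up, the gap in free energy is estimated as the gap in electronic energy, plus or minus 0.7 kcal/mol in eight cases of ten; the barriers themselves move at least twice as far: 0.6 kcal/mol in the median against 0.3 kcal/mol; these numbers are on the change of the kind of energy alone, not on how true the harmonic treatment is.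

With 0.6 kcal/mol, the move of this pair's gap lies within the allowance of 0.7 kcal/mol; the order of the two is called in electronic energy and too close to call in free energy.

How often such an estimate holds was counted on some computed cases of the class; for further cases it may hold less often.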